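`Cl[c:1]1o[cH:7][cH:6][cH:5]1.N#C/[CH:3]=[CH:9]/Cl`

Student: How high is the barrier of this cycloaddition, and what does the number become when the level of theory is changed?

Start with the ring of atoms in which the bonds change. At the saddle point the reacting atoms C1, C5, C6, C7, C3 and C9 form a ring of six atoms, and its shape is endo. Four of them come from the furan `Cl[c:1]1o[cH:7][cH:6][cH:5]1`, where C1 bears a chlorine and both C1 and C7 are joined to the ring oxygen. The other two come from the alkene `N#C/[CH:3]=[CH:9]/Cl`, where C3 bears the cyano group and C9 a chlorine. Reading the drawn structures, C1-C9 forms and C7-C3 forms. C1-C5 drops to a single bond, C6-C7 drops to a single bond, and C9-C3 drops to a single bond. C5-C6 rises to a double bond. The result is the oxygen-bridged bicycle `N#C[C@H:3]1[C@@H:7]2O[C@@:1](Cl)([CH:5]=[CH:6]2)[C@@H:9]1Cl`.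

The structures say which bonds change, but they give no energy. How high does the saddle point lie above the two separated molecules? What is the reaction energy? And by how much does the barrier differ when other levels are applied as single points to the same set of optimised structures? To talk about energies at all we need a convention: the level is B3LYP-D3(BJ)/def2-SVP in the gas phase and the energies are given in electronic energy, unless something else is named; a barrier is counted from the separated molecules.

On the barrier, the geometry's own level yields a barrier of 18.0 kcal/mol in electronic energy above the separated molecules at B3LYP-D3(BJ)/def2-SVP in the gas phase. The single point with the related method has a barrier of 27.0 kcal/mol in electronic energy above the separated molecules at B3LYP/6-31G(d)//B3LYP-D3(BJ)/def2-SVP in the gas phase. Next in the list stands a barrier of 14.4 kcal/mol in electronic energy above the separated molecules at PBE0-D3(BJ)/def2-SVP//B3LYP-D3(BJ)/def2-SVP in the gas phase. Then comes a barrier of 18.1 kcal/mol in electronic energy above the separated molecules at M06-2X/6-311+G(d,p)//B3LYP-D3(BJ)/def2-SVP in the gas phase. The remaining two levels share a method, and one of them has a barrier of 21.6 kcal/mol in electronic energy above the separated molecules at ωB97X-D/6-311+G(d,p)//B3LYP-D3(BJ)/def2-SVP in the gas phase. Its companion has a barrier of 24.8 kcal/mol in electronic energy above the separated molecules at ωB97X-D/def2-TZVP//B3LYP-D3(BJ)/def2-SVP in the gas phase.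

Now the reaction energies, in the same order. The optimisation level itself has a -9.5 kcal/mol reaction energy in electronic energy between the separate, relaxed molecules of the two sides at B3LYP-D3(BJ)/def2-SVP in the gas phase. Beside it stands a -2.5 kcal/mol reaction energy in electronic energy between the separate, relaxed molecules of the two sides at B3LYP/6-31G(d)//B3LYP-D3(BJ)/def2-SVP in the gas phase. The third entry is a -17.9 kcal/mol reaction energy in electronic energy between the separate, relaxed molecules of the two sides at PBE0-D3(BJ)/def2-SVP//B3LYP-D3(BJ)/def2-SVP in the gas phase. The fourth is a -15.4 kcal/mol reaction energy in electronic energy between the separate, relaxed molecules of the two sides at M06-2X/6-311+G(d,p)//B3LYP-D3(BJ)/def2-SVP in the gas phase. The last pair consists of a -14.5 kcal/mol reaction energy in electronic energy between the separate, relaxed molecules of the two sides at ωB97X-D/6-311+G(d,p)//B3LYP-D3(BJ)/def2-SVP in the gas phase and a -10.4 kcal/mol reaction energy in electronic energy between the separate, relaxed molecules of the two sides at ωB97X-D/def2-TZVP//B3LYP-D3(BJ)/def2-SVP in the gas phase.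

Finally the shifts of the barrier against the geometry's own level. In electronic energy in the gas phase, the change from B3LYP-D3(BJ)/def2-SVP to B3LYP/6-31G(d)//B3LYP-D3(BJ)/def2-SVP raises the barrier, counted from the separated molecules, by 9.1 kcal/mol. In electronic energy in the gas phase, the change from B3LYP-D3(BJ)/def2-SVP to PBE0-D3(BJ)/def2-SVP//B3LYP-D3(BJ)/def2-SVP lowers the barrier, counted from the separated molecules, by 3.6 kcal/mol. In electronic energy in the gas phase, the change from B3LYP-D3(BJ)/def2-SVP to M06-2X/6-311+G(d,p)//B3LYP-D3(BJ)/def2-SVP moves the barrier, counted from the separated molecules, by 0.1 kcal/mol, which counts as about the same. In electronic energy in the gas phase, the change from B3LYP-D3(BJ)/def2-SVP to ωB97X-D/6-311+G(d,p)//B3LYP-D3(BJ)/def2-SVP raises the barrier, counted from the separated molecules, by 3.6 kcal/mol. In electronic energy in the gas phase, the change from B3LYP-D3(BJ)/def2-SVP to ωB97X-D/def2-TZVP//B3LYP-D3(BJ)/def2-SVP raises the barrier, counted from the separated molecules, by 6.8 kcal/mol.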